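Two bonds have to be made in `CC(=O)[N-:4]/[N+:7](C)=[N:1]/C.COC[CH:9]=[CH2:8]>>COC[C@@H:9]1[N:4](C(C)=O)[N:7](C)[N:1](C)[CH2:8]1`: N1-C8 and N4-C9 form. No bond breaks outright: N1-N7 drops to a single bond, and C8-C9 drops to a single bond. The first reactant, `C/[N:1]=[N+:7](\C)[N-:4]C(C)=O`, carries an open chain of three nitrogen atoms. N4 at one end bears the acetyl group and the formal negative charge; N7 in the middle bears a methyl group and the formal positive charge; N1 at the other end bears a methyl group and is drawn doubly bonded to N7. The second reactant, `[CH2:8]=[CH:9]COC`, is an alkene: C8 is its methylene end, and C9 carries the methoxymethyl group. The two end atoms of the chain, N1 and N4, are thus the atoms that take up the two alkene carbons, and the labels pair them in one way: N1 goes to the methylene end C8, and N4 goes to the substituted carbon C9. N7 takes no bond to carbon and stays between N1 and N4. The product, `COC[C@H:9]1[CH2:8][N:1](C)[N:7](C)[N:4]1C(C)=O`, is a saturated five-membered ring made of C9, N4, N7, N1 and C8. Its three nitrogens stand in a row, and each keeps its group: acetyl on N4, methyl on N7 and on N1. The methoxymethyl group stays on C9, which is now a stereocentre, and no formal charge remains. No atom leaves, so the product holds every atom of both reactants. The transition state of this step is exo, and at the saddle point the reacting atoms form a ring of five atoms.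

No structure was relaxed in a solvent: each number there rests on single points at the gas-phase geometries and is set against the gas phase; energies are electronic, at B3LYP-D3(BJ)/def2-SVP, the barrier counted from the complex of the two partners; 0.5 kcal/mol or less counts as about the same. The calculation gives a barrier of 14.2 kcal/mol in the gas phase. For acetonitrile, the conductor-like model raises the barrier by 1.3 kcal/mol; SMD raises it by 0.9 kcal/mol. For toluene, the conductor-like model raises the barrier by 0.7 kcal/mol; SMD lowers it by 0.1 kcal/mol: the second counts as about the same as in the gas phase. In the conductor-like model the barrier comes out 0.6 kcal/mol higher in acetonitrile than in toluene. By charge is meant the IAO charge. The labelled atoms are the chain nitrogens N1, N4 and N7 and the alkene carbons C8 and C9: N1-C8 and N4-C9 form, N1-N7 and C8-C9 drop to single bonds, and N7-N4 is drawn single on both sides. The labelled atoms bear 0.30 e less charge, whatever its sign, at the transition state than at the reactant end of the path. Take 100 steps computed alike whose labelled atoms bear over 0.10 e less charge, signs aside, at the transition state: acetonitrile in the conductor-like model lowers the barrier in 31 of them, leaves it about the same in 35 and raises it in 34; this step is among the 34 with the higher barrier; in SMD acetonitrile raises this step's barrier.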